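`C=C[N:6]=[N+:7]=[N-:8].CCOC(=O)[CH:5]=[C:1](C)C`

Five atoms make up the ring at the saddle point of this step, N6, N7, N8, C1 and C5, and the drawing to keep in front of me is `C=C[N:6]=[N+:7]=[N-:8].CCOC(=O)[CH:5]=[C:1](C)C>>C=C[N:6]1[N:7]=[N:8][C:1](C)(C)[C@H:5]1C(=O)OCC`. The step drawn here, read from left to right, is a 1,3-dipolar cycloaddition of an azide to an alkene.

Left side first. The azide chain runs N6, N7, N8, with a vinyl group on N6; N7 carries a positive formal charge and N8 a negative one. In the other molecule C5 carries one hydrogen and the ethyl ester group, C1 carries two methyl groups, and a double bond joins C5 and C1. Right side: N6-C5 is a new bond and N8-C1 is a new bond, so two bonds form and a ring of five atoms closes in the product. C5-C1 drops to a single bond, and N6-N7 drops to a single bond. In the product C1 holds N8, C5 and both methyl groups, while C5 holds N6, C1, the ester group and its hydrogen.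

The saddle point and the minima on both sides were optimised at B3LYP-D3(BJ)/def2-SVP in gas phase; the other levels in these notes are single points on those geometries. What is open? How high is the barrier of this one saddle point? What does the dispersion term do to it? What does another basis set do, and what do other functionals do? And where does the reaction energy land at each level?

The convention for these notes: unless the sentence names something else, read every energy as electronic energy at B3LYP-D3(BJ)/def2-SVP in the gas phase and every barrier as measured from the separated molecules.

Shifts come first, barriers behind them. The dispersion term to begin with: at B3LYP-D3(BJ)/def2-SVP, in electronic energy, the D3(BJ) dispersion term lowers the barrier, counted from the separated molecules, by 8.7 kcal/mol. Then the basis set: going from B3LYP-D3(BJ)/def2-SVP to B3LYP-D3(BJ)/6-31G(d)//B3LYP-D3(BJ)/def2-SVP, in electronic energy in the gas phase, moves the barrier, counted from the separated molecules, by 0.9 kcal/mol: the two values count as about the same. Then two other functionals, one after the other, on the basis set of the geometry. For the first of them, going from B3LYP-D3(BJ)/def2-SVP to PBE0-D3(BJ)/def2-SVP//B3LYP-D3(BJ)/def2-SVP, in electronic energy in the gas phase, moves the barrier, counted from the separated molecules, by 0.0 kcal/mol: the two values count as about the same. For the second, going from B3LYP-D3(BJ)/def2-SVP to ωB97X-D/def2-SVP//B3LYP-D3(BJ)/def2-SVP, in electronic energy in the gas phase, raises the barrier, counted from the separated molecules, by 4.6 kcal/mol.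

Now the barriers themselves, in that same order. In the calculation the step has a barrier of 15.2 kcal/mol above the separated molecules, in electronic energy at B3LYP-D3(BJ)/def2-SVP in the gas phase. Next comes a barrier of 23.9 kcal/mol above the separated molecules, in electronic energy at B3LYP/def2-SVP//B3LYP-D3(BJ)/def2-SVP in the gas phase. The single point on the other basis set gives a barrier of 14.3 kcal/mol above the separated molecules, in electronic energy at B3LYP-D3(BJ)/6-31G(d)//B3LYP-D3(BJ)/def2-SVP in the gas phase. The two remaining single points give a barrier of 15.2 kcal/mol above the separated molecules, in electronic energy at PBE0-D3(BJ)/def2-SVP//B3LYP-D3(BJ)/def2-SVP in the gas phase, and then a barrier of 19.8 kcal/mol above the separated molecules, in electronic energy at ωB97X-D/def2-SVP//B3LYP-D3(BJ)/def2-SVP in the gas phase.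

Last question: the two ends of the step, each as relaxed molecules. I write down a reaction energy that comes to -27.6 kcal/mol between the separate, relaxed molecules of the two sides, in electronic energy at B3LYP-D3(BJ)/def2-SVP in the gas phase as my reference. Next to it goes a reaction energy that comes to -17.9 kcal/mol between the separate, relaxed molecules of the two sides, in electronic energy at B3LYP/def2-SVP//B3LYP-D3(BJ)/def2-SVP in the gas phase. The other basis set gives a reaction energy that comes to -28.2 kcal/mol between the separate, relaxed molecules of the two sides, in electronic energy at B3LYP-D3(BJ)/6-31G(d)//B3LYP-D3(BJ)/def2-SVP in the gas phase. The calculation then has a reaction energy that comes to -34.9 kcal/mol between the separate, relaxed molecules of the two sides, in electronic energy at PBE0-D3(BJ)/def2-SVP//B3LYP-D3(BJ)/def2-SVP in the gas phase. The list closes with a reaction energy that comes to -34.7 kcal/mol between the separate, relaxed molecules of the two sides, in electronic energy at ωB97X-D/def2-SVP//B3LYP-D3(BJ)/def2-SVP in the gas phase.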